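A: The step as drawn: `C[C:7](C(N)C[CH:6]=[CH2:4])([NH2:5])[CH3:9]>>[H]/[N:5]=[C:7](\C)C(N)C[CH:6]([CH3:4])[CH3:9]`. The forecaster thought at once of an ene-type group transfer with a migrating carbon fragment.

B: Walk me through the structures. Which atoms take part, and what is attached to what?

A: C7 bears N5, the methyl carbon C9, a second methyl group and the chain. The chain ends in the alkene C6-C4, and H5 is bonded to N5. The amino group on the chain carbon next to C7 stays out of the list of bonds that change. Two bonds form, C4-H5 and C6-C9. Two break, N5-H5 and C9-C7. C7-N5 rises to a double bond, and C6-C4 drops to a single bond. The reacting atoms form a ring of six atoms.

B: Which part of that looked hard from the structures alone?

A: The methyl migration should be the hard part. The forecaster reasoned that a methyl group has no lone pair or pi system to help it bridge two carbons. The methyl would have to pass through a five-coordinate arrangement between C7 and C6. Both partial carbon-carbon bonds would be long and weak at that point. The forecaster argued that hydrogen could do this cheaply and carbon could not. The forecaster judged the barrier from this methyl migration.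

B: And what would the saddle point look like from there?

A: The forecaster pictured the methyl carbon roughly midway between the two carbons it connects. The forming C6-C9 bond should be slightly longer than the breaking C9-C7 bond. The forecaster reasoned that neither transfer could run far ahead of the other in the same ring. The forecaster concluded that a symmetrically bridging methyl would place the transition state centrally.

B: Now the calculation. How high is the climb?

A: Barriers are counted from the minimum at the reactant end of the path; unless something else is named they are given in electronic energy, in the gas phase, at B3LYP-D3(BJ)/def2-SVP. The calculation offers three figures on the same structures. One is a barrier in electronic energy above the minimum at the reactant end of the path at M06-2X/def2-TZVP//B3LYP-D3(BJ)/def2-SVP in the gas phase that comes to 89.5 kcal/mol. Another is a barrier in electronic energy above the minimum at the reactant end of the path at ωB97M-V/def2-TZVP//B3LYP-D3(BJ)/def2-SVP in the gas phase that comes to 89.6 kcal/mol. The third is a barrier in electronic energy above the minimum at the reactant end of the path at B3LYP-D3(BJ)/def2-SVP in the gas phase that comes to 79.8 kcal/mol. The blind forecast of 68.0 kcal/mol for the barrier in electronic energy above the minimum at the reactant end of the path at B3LYP-D3(BJ)/def2-SVP in the gas phase lies 11.8 kcal/mol under the calculated value.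

B: What separates the two ends of the path?

A: The step comes with a -13.0 kcal/mol reaction energy in electronic energy between the minima at the two ends of the path at B3LYP-D3(BJ)/def2-SVP in the gas phase.

B: Is this one saddle point on one path?

A: The path has a single stage, and the saddle point has a single imaginary frequency of 627i cm-1. In that motion, C4-H5 makes up 48% of the stretching of the four forming and breaking bonds in the imaginary mode, and C6-C9 makes up 30% of the stretching of the four forming and breaking bonds in the imaginary mode. The remaining shares are these: N5-H5 makes up 10% of the stretching of the four forming and breaking bonds in the imaginary mode, and C9-C7 makes up 13% of the stretching of the four forming and breaking bonds in the imaginary mode.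

B: Take the new carbon-carbon bond next.

A: The computed structures have C6-C9 measuring 1.53 Å at the product end of the path and C6-C9 measuring 2.13 Å at the transition state. The forecast of 2.22 Å for C6-C9 is 0.09 Å longer than the calculated value and counts as a hit.

B: And the bond the methyl leaves?

A: On that side of the ring come C9-C7 measuring 1.54 Å at the reactant end of the path and C9-C7 measuring 2.44 Å at the transition state. The forecast of 2.15 Å for C9-C7 is 0.29 Å shorter than the calculated value. The guess that C6-C9 would be longer than C9-C7 at the transition state does not hold.

B: What about the hydrogen in transit?

A: Its old bond shows N5-H5 measuring 1.02 Å at the reactant end of the path and N5-H5 measuring 1.08 Å at the transition state. Its new bond shows C4-H5 measuring 1.77 Å and C4-H5 measuring 1.10 Å at the product end of the path.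

B: Lengths aside, what do the electrons do?

A: Bond orders and charges come next, and by bond order is meant the Wiberg bond order in the IAO basis, by charge the IAO charge. The nitrogen has -0.56 e on N5 at the reactant end of the path and -0.40 e on N5 at the transition state. The alkene end has -0.31 e on C4 at the reactant end of the path and -0.48 e on C4 at the transition state. The migrating carbon has -0.40 e on C9 at the reactant end of the path and -0.53 e on C9 at the transition state.

B: And the bonds themselves at the saddle point?

A: On the carbon side, the bond order of C6-C9 at the transition state, 0.48, is larger than that of C4-H5, 0.16. Across the two breaking bonds, the bond order of C9-C7 at the transition state, 0.30, is smaller than that of N5-H5, 0.73.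

B: How far has each of the four come?

A: For the methyl, C9-C7 stands at 70% of its change in bond order at the transition state, and C6-C9 stands at 48% of its change in bond order. For the hydrogen, C4-H5 stands at 16% of its change in bond order, and N5-H5 stands at 21% of its change in bond order. The two transfers are further out of step than the forecaster expected, with the methyl ahead. Along the path N5-H5 and C4-H5 change together. The four forming and breaking bonds have made 39% of their change in bond order on average at the transition state.

B: Where does that put the saddle point on the path?

A: The blind forecast that the transition state would be central does not hold: the saddle point is early.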